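`[CH:1]#[N+:3][CH2-:6].COC(=O)OC[C:7]#[CH:9]>>COC(=O)OC[C:7]1=[CH:9][CH2:6][N:3]=[CH:1]1`

`[CH:1]#[N+:3][CH2-:6].c1ccc(CC[C:7]#[CH:9])cc1>>c1ccc(CC[C:7]2=[CH:9][CH2:6][N:3]=[CH:1]2)cc1`

One class holds both reactions shown: taken from left to right as drawn, either one is a 1,3-dipolar cycloaddition of a nitrile ylide to an alkyne.

A single group separates the two reactions: the methoxycarbonyloxy member carries a methoxycarbonyloxy group where the benzyl member carries a benzyl group. On the left-hand side of each reaction stand two separate molecules, the nitrile ylide and a terminal alkyne that bears the changed group. On the right-hand side stands one molecule with a five-membered ring of four carbons and one nitrogen. Two bonds form, the same in both members. C1-C7 joins the methine end of the ylide to the inner alkyne carbon, and C6-C9 joins its methylene end to the alkyne carbon that carries hydrogen. C7-C9, a triple bond on the left, is a double bond on the right, and the carbon-nitrogen triple bond of the ylide is a double bond in the ring. The formal charges of the ylide are gone on the right. No pair of atoms bonded on the left is parted on the right. In both members the changed group stands on a methylene carbon bonded to C7, so it is one atom removed from C7 on the left. On the right that methylene carbon is still bonded to C7, now a ring atom, and the group lies outside the ring.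

A difference of 1.0 kcal/mol or less is too close to call; above that, the lower reaction energy is the more negative or less positive one; what is compared throughout is the electronic reaction energy in the gas phase; both reaction energies are defined alike: the difference between the separate, relaxed molecules of the two sides, with the left-hand side subtracted; at neither level is a structure relaxed again: reactants and products stand as optimised at B3LYP-D3(BJ)/def2-SVP.

Taken at M06-2X/def2-TZVP, the reaction energy is -93.3 kcal/mol in the methoxycarbonyloxy member's case and -91.0 kcal/mol in the benzyl member's; the methoxycarbonyloxy member's reaction energy is the lower of the two, by 2.3 kcal/mol.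

At ωB97M-V/def2-TZVP the methoxycarbonyloxy member shows a reaction energy of -97.6 kcal/mol, the benzyl member one of -95.5 kcal/mol; the methoxycarbonyloxy member's reaction energy is the lower of the two, by 2.1 kcal/mol.

The benzyl member's reaction energy less the methoxycarbonyloxy member's equals the energy of an exchange on paper, in which the benzyl member's reaction runs forwards and the methoxycarbonyloxy member's backwards.

The methoxycarbonyloxy member's reaction energy shifts by -4.3 kcal/mol between M06-2X/def2-TZVP and ωB97M-V/def2-TZVP; the benzyl member's shifts by -4.5 kcal/mol; the difference between the two changes by 0.2 kcal/mol, from +2.3 kcal/mol to +2.1 kcal/mol.

From 187 reactions of this class 175 pairs were formed and counted: this change of level shifts a reaction energy by 4.8 kcal/mol and the difference within a pair by 0.3 kcal/mol, median sizes; in eight pairs out of ten the difference changes by at most 0.5 kcal/mol; of 96 pairs with a lower member at M06-2X/def2-TZVP, that member is still the lower at ωB97M-V/def2-TZVP in 85, the other one in none, and the call is too close in 11; this pair is part of that count.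

Given a further pair from this class, the difference at M06-2X/def2-TZVP is kept as the estimate at ωB97M-V/def2-TZVP, with 0.5 kcal/mol either way covering eight cases out of ten; of the 96 ranked pairs the ranking survives in 85; for a single reaction energy the median shift is 4.8 kcal/mol, two times the difference's 0.3 kcal/mol or more; agreement between the two settings is counted; the accuracy of either level is a separate matter.

This pair: a change of 0.2 kcal/mol in the difference, within the 0.5 kcal/mol that covers eight pairs in ten; the ranking is the same both times: the methoxycarbonyloxy member lies lower at M06-2X/def2-TZVP and at ωB97M-V/def2-TZVP.

How often such an estimate holds was counted on some computed cases of the class; for further cases it may hold less often.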